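Notes to self on the ring closure of `CC(=O)/C=C/O` to `CC1=C[C@@H](O)O1`, written out with labels as `C[C:1](=[O:3])/[CH:7]=[CH:6]/O>>C[C:1]1=[CH:7][C@@H:6](O)[O:3]1`.

What sits where, going by the drawing. C1 is the carbonyl carbon: it carries a methyl group and the oxygen O3. C7 is the next carbon along and has only a hydrogen. C6 is the end of the alkene and bears a hydroxyl group. The chain O3, C1, C7, C6 is a run of four atoms with a double bond at each end. In the product these four atoms make up a four-membered ring. The bond list is short. C6-O3 forms. C6-C7 drops to a single bond. C1-C7 rises to a double bond. C1-O3 drops to a single bond. C6 ends up with four single bonds, still holding its hydroxyl group.

Now the forecast made from the structures alone. The forecaster reasoned that the starting chain is conjugated and unusually stabilised. It reasoned that the product gives this conjugation up for a small ring. The forecaster thought that the carbonyl oxygen would reach the remote carbon poorly until the chain had twisted. The methyl and hydroxyl groups were expected to do little for the climb, so a costly step was expected. The forecaster argued that such an unfavourable closure should have a product-like transition state, with the ring almost made. The forecaster pictured the new bond and the shift of the double bonds as one coupled motion, so no intermediate was expected along the way.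

Conventions before any numbers: unless something else is named, an energy here is an electronic energy at B3LYP-D3(BJ)/def2-SVP in the gas phase, and a barrier is counted from the minimum at the reactant end of the path. Also, charges are IAO charges and bond orders are Wiberg bond orders in the IAO basis.

Walking the path from the reactant end, the thing to watch is the gap between the carbonyl oxygen and the hydroxyl-bearing carbon. At the opening point I noted, 25% into the stretch of the path in which the bonds change, the electronic energy at B3LYP-D3(BJ)/def2-SVP in the gas phase stands at 36.8 kcal/mol above the minimum at the reactant end of the path; C6-O3 is 2.15 Å long (bond order 0.23).

Where is the top? In the calculation, the transition state lies at 46% of the stretch of the path in which the bonds change. The height at that top comes out as a barrier of 39.7 kcal/mol in electronic energy above the minimum at the reactant end of the path at B3LYP-D3(BJ)/def2-SVP in the gas phase. A single-point check on the same geometry yields a barrier of 38.2 kcal/mol in electronic energy above the minimum at the reactant end of the path at ωB97M-V/def2-TZVP//B3LYP-D3(BJ)/def2-SVP in the gas phase. On the height: the blind forecast of 42.0 kcal/mol for the barrier in electronic energy above the minimum at the reactant end of the path at B3LYP-D3(BJ)/def2-SVP in the gas phase came out 2.3 kcal/mol too high.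

As to the place of the top, the blind forecast that the transition state would be late does not hold: judged by how far the bond changes have come, the transition state is central.

Past the top, look at the same contact again, now on the product side. There, 73% into the stretch of the path in which the bonds change, the electronic energy at B3LYP-D3(BJ)/def2-SVP in the gas phase stands at 36.3 kcal/mol above the minimum at the reactant end of the path; C6-O3 is 1.76 Å long (bond order 0.65).

The blind forecast that the path would run in one stage holds: along the path the bonds change in one stage.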